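What do the drawn structures show? The amino member is `C#[C:4]/[C:5](N)=[N:7]\[C:1](N)=O` and the methyl member is `C#[C:4]/[C:5](N)=[N:7]\[C:1](C)=O`. In each, C1 is a carbonyl carbon bonded to N7. N7 is doubly bonded to C5, which bears an amino group and the alkyne carbon C4. The group that varies sits on C1 itself, an atom that exchanges one bond for another.

Which bonds change? C1-C4 forms, C5-C4 breaks and C1-N7 breaks. The products are an alkynyl carbonyl compound, `C#CC(N)=O` or `C#CC(C)=O`, and `[N:7]#[C:5]N`, in which C5 and N7 are drawn with a triple bond. The reacting atoms form a ring of four atoms at the transition state.

What would one expect from the swap? The forecaster reasoned that the cost of the step would depend on how willingly C1 accepts a new partner. It reasoned that a methyl group should leave C1 a strongly electrophilic carbonyl carbon. The forecaster thought the amino lone pair would push electron density into the carbonyl group and make C1 a poorer acceptor. It also expected the amino reactant to be stabilised by extended conjugation that the saddle point would partly give up. The forecaster expected the methyl member to have the lower barrier, by a moderate margin.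

For the energies, barriers are counted from the reactant as the data set optimised it on its own; unless something else is named they are given in electronic energy, in the gas phase, at B3LYP-D3/TZVP. The energies are the RGD1 data set's own, at B3LYP-D3/TZVP; the set assigned each saddle point to its reaction with a trained classifier and reports no path followed from any of them at a DFT level; bond orders and charges are ours, at B3LYP-D3(BJ)/def2-SVP on the data set's geometries.

On which member stands where: the blind forecast that the methyl member would have the lower barrier holds: the barrier in electronic energy at B3LYP-D3/TZVP in the gas phase (above the reactant as the data set optimised it on its own) for the amino member, 98.2 kcal/mol, is higher than that for the methyl member, 82.1 kcal/mol.

How wide is the gap? In the calculation, the barrier in electronic energy at B3LYP-D3/TZVP in the gas phase (above the reactant as the data set optimised it on its own) of the amino member lies 16.1 kcal/mol above that of the methyl member. As for its size, the blind forecast of 3.0 kcal/mol for the gap by which the methyl member would lie below the other, both barriers taken in electronic energy at B3LYP-D3/TZVP in the gas phase (above the reactant as the data set optimised it on its own), came out 13.1 kcal/mol too small.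

Where does each step come out in energy? For the two product sides, the reaction energy in electronic energy at B3LYP-D3/TZVP in the gas phase (between the molecules of the two sides, each as the data set optimised it on its own) for the amino member, 22.5 kcal/mol, is lower than that for the methyl member, 23.7 kcal/mol.

What do the two saddle points look like? A word on the quantities used: bond orders are Wiberg bond orders in the IAO basis and charges are IAO charges, at B3LYP-D3(BJ)/def2-SVP on the data set's geometries. On their position, the transition state is central in both members. The varied group stands on C1, and the two bonds of C1 come up next: the two members are about the same in the share of its change in bond order that C1-C4 has made and the share of its change in bond order that C1-N7 has made, all at the transition state.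

That leaves C5-C4, the bond that does not touch C1. Side by side, the share of its change in bond order that C5-C4 has made at the transition state of the methyl member, 63%, is larger than that at the transition state of the amino member, 47%. Within the methyl member, C5-C4 is further along than C1-C4 at the transition state of the methyl member. Within the amino member, C1-C4 and C5-C4 are about equally far along at the transition state of the amino member.

What charges sit on the four ring atoms? At the substituted carbon, the charge on C1 at the transition state of the methyl member, 0.46 e, is more negative than that at the transition state of the amino member, 0.52 e. At the departing nitrogen, the charge on N7 at the transition state of the amino member, -0.44 e, is more negative than that at the transition state of the methyl member, -0.37 e. For the alkyne carbon, the charge on C4 at the transition state of the methyl member, -0.22 e, is more negative than that at the transition state of the amino member, -0.17 e, and for its former neighbour, the charge on C5 at the transition state of the amino member, 0.27 e, is more negative than that at the transition state of the methyl member, 0.31 e.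

Does the share of change in C5-C4 go along with the barrier here?

In this pair the lower barrier in electronic energy at B3LYP-D3/TZVP in the gas phase goes with the larger share of its change in bond order that C5-C4 has made at the transition state.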